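`CCC[C:7](/[CH:4]=[N:5]/C)=[N+:6]=[N-:3]>>CCC[c:7]1[cH:4][n:5](C)[n:3][n:6]1`

`C/[N:5]=[CH:4]/[CH:7]=[N+:6]=[N-:3]>>C[n:5]1[cH:4][cH:7][n:6][n:3]1`

The two reactions drawn here belong to one class: read from left to right, each is a ring closure of an alpha-diazoimine to a 1,2,3-triazole.

Both reactions run on the same core of atoms. Each starting molecule carries a diazo unit made of C7, N6 and N3, and C7 is joined to C4, the carbon of an imine whose nitrogen, N5, bears a methyl group. The new bond is N5-N3, between the end nitrogen of the diazo unit and the imine nitrogen, and it closes the ring. No bond is drawn as breaking. In the drawn products, C4-C7 rises to a double bond, and N5-C4 and C7-N6 each drop to a single bond. The one group changed is the one on C7: a propyl chain in the propyl member, a hydrogen in the hydrogen member. C7 is no end of the new bond; it is joined to C4 and N6, the neighbours of N5 and N3, and it is one end of C4-C7. Each product is a triazole, a five-membered ring of three nitrogens in a row and two carbons. The methyl group stays on N5, and the varied group stays on C7.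

Both levels are asked on one set of geometries, optimised at B3LYP-D3(BJ)/def2-SVP; the numbers compared are electronic energies in the gas phase; which barrier is the lower is said only for gaps over 1.0 kcal/mol; the zero of both barriers is the reactant at its lowest located minimum. For the propyl member the barrier at B3LYP-D3(BJ)/def2-SVP is 10.2 kcal/mol, for the hydrogen member it is 7.9 kcal/mol; between the two lies a gap of 2.3 kcal/mol, the hydrogen member being the lower. At B3LYP-D3(BJ)/def2-TZVP one finds a barrier of 10.9 kcal/mol for the propyl member and of 9.1 kcal/mol for the hydrogen member, a gap of 1.8 kcal/mol with the hydrogen member as the lower. The propyl member's barrier moves by +0.7 kcal/mol from B3LYP-D3(BJ)/def2-SVP to B3LYP-D3(BJ)/def2-TZVP, the hydrogen member's by +1.2 kcal/mol: the gap (the hydrogen member's barrier less the propyl member's) goes from -2.3 kcal/mol to -1.8 kcal/mol and so moves by 0.5 kcal/mol. Across 31 counted pairs of 31 reactions in this class, 1.2 kcal/mol is the median size of a barrier's move and 0.2 kcal/mol that of a gap's; eight of ten gaps move by 0.7 kcal/mol or less; where the gap is called at B3LYP-D3(BJ)/def2-SVP, in 18 pairs, the order holds at B3LYP-D3(BJ)/def2-TZVP in 15, turns in none and is too close to call in 3; this pair is among those counted. As for a further pair of this class, what the gap is at B3LYP-D3(BJ)/def2-SVP serves as the estimate at B3LYP-D3(BJ)/def2-TZVP, and 0.7 kcal/mol is what eight of ten keep within; the barriers themselves move at least twice as far: 1.2 kcal/mol in the median against 0.2 kcal/mol; what is counted is how the change of level carries through a pair, not the error of either level. Here the gap moves by 0.5 kcal/mol and so lies within the 0.7 kcal/mol that eight of ten keep; the hydrogen member has the lower barrier at B3LYP-D3(BJ)/def2-SVP and at B3LYP-D3(BJ)/def2-TZVP alike: the order holds.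

How often such an estimate holds was counted on some computed cases of the class; for further cases it may hold less often.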